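`COC(=O)C[n:1]1[n:2][c:7](C)[o:9][c:5]1=O>>COC(=O)C[N-:1][N+:2]#[C:7]C.O=[C:5]=[O:9]`

`C[Si](C)(C)C[n:1]1[n:2][c:7](C)[o:9][c:5]1=O>>C[Si](C)(C)C[N-:1][N+:2]#[C:7]C.O=[C:5]=[O:9]`

As drawn, from left to right, either reaction is a loss of carbon dioxide from a 1,3,4-oxadiazol-2(3H)-one to a nitrile imine.

A single group separates the two structures, the substituent on N1. In the (methoxycarbonyl)methyl member, N1 carries a methylene bonded to a methoxycarbonyl group; in the (trimethylsilyl)methyl member, N1 carries a methylene bonded to a trimethylsilyl group. Everything else in the two reactants is identical. Each reactant contains one five-membered ring, made of two nitrogens, two carbons and one oxygen. Going round this ring from N1, the atoms are N2, C7, O9 and C5, and C5 closes back onto N1. C7 bears a methyl group, and C5 bears a carbonyl oxygen outside the ring.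

For both members the drawing shows the same change. The bonds C7-O9 and N1-C5 break, and no bond forms between atoms previously unconnected. C5-O9 rises to a double bond, and C7-N2, drawn double in the ring, rises to a triple bond. The changed group stands on N1, an atom that loses a bond, and it stays there in the product. Its methylene carbon is bonded directly to N1, and the methoxycarbonyl or trimethylsilyl unit begins two bonds from N1. The products of each reaction are carbon dioxide, holding C5 and O9, and a nitrile imine, with a formal positive charge on N2 and a formal negative charge on N1.

The two barriers have one kind of zero: the reactant at its lowest located minimum; a gap is called only where it is larger than 1.0 kcal/mol; the energies at both levels rest on the geometries optimised at B3LYP-D3(BJ)/def2-SVP; the kind of energy and the medium stay the same throughout: electronic energy, in the gas phase.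

The (methoxycarbonyl)methyl member comes to a barrier of 53.3 kcal/mol at B3LYP-D3(BJ)/def2-SVP, the (trimethylsilyl)methyl member to one of 55.0 kcal/mol: the (methoxycarbonyl)methyl member has the lower one, by 1.7 kcal/mol.

The (methoxycarbonyl)methyl member's barrier stands at 50.3 kcal/mol and the (trimethylsilyl)methyl member's at 52.5 kcal/mol at B3LYP-D3(BJ)/def2-TZVP, a gap of 2.2 kcal/mol with the (methoxycarbonyl)methyl member as the lower.

Between B3LYP-D3(BJ)/def2-SVP and B3LYP-D3(BJ)/def2-TZVP the two barriers move by -3.0 kcal/mol (the (methoxycarbonyl)methyl member) and -2.5 kcal/mol (the (trimethylsilyl)methyl member): the gap (the (trimethylsilyl)methyl member's barrier less the (methoxycarbonyl)methyl member's) goes from +1.7 kcal/mol to +2.2 kcal/mol and so moves by 0.5 kcal/mol.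

Over 86 counted pairs, made of 41 reactions of this class, by size, the median move is 2.5 kcal/mol for a barrier and 0.1 kcal/mol for a gap, and eight gaps of ten move by 0.4 kcal/mol or less; the order that is called at B3LYP-D3(BJ)/def2-SVP, in 29 pairs, stands at B3LYP-D3(BJ)/def2-TZVP in 26, is turned round in none and is too close to call in 3; the count holds this pair too.

If a further pair of this class is in question, take the gap at B3LYP-D3(BJ)/def2-SVP as the estimate of the gap at B3LYP-D3(BJ)/def2-TZVP, usually to within 0.4 kcal/mol; the barriers themselves move at least twice as far: 2.5 kcal/mol in the median against 0.1 kcal/mol; the 0.4 kcal/mol comes from the spread of the gaps' moves and holds nothing of the error of either level.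

This pair's own move of the gap, 0.5 kcal/mol, lies beyond the 0.4 kcal/mol of eight in ten; the (methoxycarbonyl)methyl member has the lower barrier at B3LYP-D3(BJ)/def2-SVP and at B3LYP-D3(BJ)/def2-TZVP alike: the order holds.

How often such an estimate holds was counted on some computed cases of the class; for further cases it may hold less often.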